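`CC[N:3]=[N+:7]=[N-:4].c1coc([C:1]#[CH:2])n1>>CC[n:3]1[n:7][n:4][c:1](-c2ncco2)[cH:2]1`

`CC[N:3]=[N+:7]=[N-:4].Clc1cccc([C:1]#[CH:2])c1>>CC[n:3]1[n:7][n:4][c:1](-c2cccc(Cl)c2)[cH:2]1`

Taken from left to right as drawn, the one reaction is a 1,3-dipolar cycloaddition of an azide to an alkyne and so is the other.

Both the oxazol-2-yl member and the 3-chlorophenyl member start from the same azide, with an ethyl group on N3 of the chain N3, N7, N4, and from a terminal alkyne whose C2 carries hydrogen. The left-hand side of each reaction holds two separate molecules, the azide and the alkyne; the right-hand side holds one, built on a five-membered ring of N3, N7, N4, C1 and C2. In both reactions N3-C2 forms between the ethyl-bearing nitrogen and the hydrogen-bearing carbon, and N4-C1 forms between the terminal nitrogen of the azide and the other alkyne carbon. Gone from the right-hand side are the triple bond between C2 and C1, the drawn double bonds between N3 and N7 and between N7 and N4, and the formal charges on N7 and N4. The one group changed is the substituent on C1: oxazol-2-yl in the oxazol-2-yl member, 3-chlorophenyl in the 3-chlorophenyl member. On each side it sits directly on C1, an atom whose bonds change, and it is attached there through a ring carbon. In the 3-chlorophenyl group the chlorine stands further off, meta to that ring carbon; in the oxazol-2-yl group the ring oxygen and ring nitrogen flank it.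

Either member's reaction energy is a difference between the separate, relaxed molecules of the two sides: right-hand side less left-hand side; the level B3LYP-D3(BJ)/def2-SVP and electronic energy are common to the four reaction energies; two reaction energies within 1.0 kcal/mol of each other are too close to call; otherwise the more negative one is named as the lower; the four numbers rest on the structures optimised in the gas phase.

In the gas phase, -78.4 kcal/mol is computed as the reaction energy of the oxazol-2-yl member, -76.6 kcal/mol as that of the 3-chlorophenyl member; the oxazol-2-yl member's reaction energy is the lower of the two, by 1.8 kcal/mol.

The oxazol-2-yl member's reaction energy in a conductor-like polarizable continuum model of acetonitrile amounts to -80.2 kcal/mol, the 3-chlorophenyl member's to -78.6 kcal/mol, so that the oxazol-2-yl member lies 1.6 kcal/mol lower.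

On paper, the 3-chlorophenyl member's reaction forwards and the oxazol-2-yl member's backwards add up to an exchange, whose energy is the 3-chlorophenyl member's reaction energy less the oxazol-2-yl member's.

From the gas phase to the conductor-like model of acetonitrile, -1.8 kcal/mol is the shift of the oxazol-2-yl member's reaction energy and -2.0 kcal/mol that of the 3-chlorophenyl member's; that takes the difference from +1.8 kcal/mol to +1.6 kcal/mol: a change of 0.2 kcal/mol.

From 327 reactions of this class 420 pairs were formed and counted: 0.4 kcal/mol is the median size of a difference's change, 1.2 kcal/mol that of a reaction energy's shift; in eight pairs out of ten the change is 1.0 kcal/mol or less; of 264 pairs with a lower member in the gas phase, that member is still the lower in the conductor-like model of acetonitrile in 215, the other one in 1, and the call is too close in 48; this pair was itself counted.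

In the case of one more pair from this class, the difference in the gas phase serves as the estimate in the conductor-like model of acetonitrile, to within 1.0 kcal/mol eight times out of ten; the lower member stays the lower in 215 of 264 pairs that can be ranked; the 0.4 kcal/mol of a difference compares with 1.2 kcal/mol for a reaction energy on its own: at least double; whether the continuum model is right in itself, these counts do not say.

Held against that rule, this pair's difference changes by 0.2 kcal/mol, within the rule's 1.0 kcal/mol; in the gas phase as in the conductor-like model of acetonitrile, the lower reaction energy belongs to the oxazol-2-yl member.

How often such an estimate holds was counted on some computed cases of the class; for further cases it may hold less often.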